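`C[N-:3][N+:2]#[C:6]C(F)(F)F.CN(C)[CH:7]=[CH2:4]`

Let us put the bonds on the board. C6-C4 forms, and N3-C7 forms as well. That is what has to happen between `C[N-:3][N+:2]#[C:6]C(F)(F)F` and `CN(C)[CH:7]=[CH2:4]` to reach `CN(C)[C@@H:7]1[N:3](C)[N:2]=[C:6](C(F)(F)F)[CH2:4]1`. As drawn, C6-N2 drops to a double bond, and C4-C7 drops to a single bond. C6 carries the trifluoromethyl group, N3 carries a methyl group and the formal negative charge, N2 the formal positive one. On the alkene, C7 holds the dimethylamino group and C4 is the methylene end. At the saddle point the reacting atoms form a ring of five atoms: N3, N2, C6, C4, C7.

Now the questions. How high is the barrier of this step? From which starting point do we count it, given that two molecules have to meet? And what does each level of theory say on one and the same set of geometries?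

We need a convention: what follows is electronic energy at ωB97M-V/def2-TZVP on geometries from B3LYP-D3(BJ)/def2-SVP in the gas phase wherever nothing else is named, with each barrier counted from the separated molecules. With that fixed, the saddle point comes out with a 0.3 kcal/mol barrier in electronic energy above the separated molecules at ωB97M-V/def2-TZVP//B3LYP-D3(BJ)/def2-SVP in the gas phase.

That is one way of counting. Two molecules that meet offer us a second starting point. For it we write down a 4.3 kcal/mol barrier in electronic energy above the complex of the two partners at ωB97M-V/def2-TZVP//B3LYP-D3(BJ)/def2-SVP in the gas phase. Both numbers belong to the same saddle point.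

How far apart do the two starting points lie? Here counted from the complex of the two partners the barrier in electronic energy at B3LYP-D3(BJ)/def2-SVP in the gas phase is 7.9 kcal/mol higher than counted from the separated molecules. One caution: in a basis of this size each partner borrows the other's basis functions once the two are close, which lowers the complex and the transition state by a few kcal/mol against the separated molecules (basis-set superposition).

Next we keep the geometries as they are. What does each method give on them? Side by side, on the geometries optimised at B3LYP-D3(BJ)/def2-SVP, the saddle point's and those of the minima on both sides, the barrier in electronic energy above the separated molecules in the gas phase comes to -6.0 kcal/mol at B3LYP-D3(BJ)/def2-SVP, -2.0 kcal/mol at B3LYP-D3(BJ)/def2-TZVP, 0.7 kcal/mol at M06-2X/def2-TZVP, -1.2 kcal/mol at ωB97X-D/6-311+G(d,p) and 0.3 kcal/mol at ωB97M-V/def2-TZVP. Some of these values carry a minus sign, others a plus sign, and all of them describe one structure.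

Finally we take the shifts, one line at a time on the board. On the first line, in electronic energy in the gas phase, the change from B3LYP-D3(BJ)/def2-SVP to B3LYP-D3(BJ)/def2-TZVP//B3LYP-D3(BJ)/def2-SVP raises the barrier, counted from the separated molecules, by 4.0 kcal/mol. On the second line, in electronic energy in the gas phase, the change from B3LYP-D3(BJ)/def2-SVP to M06-2X/def2-TZVP//B3LYP-D3(BJ)/def2-SVP raises the barrier, counted from the separated molecules, by 6.6 kcal/mol. And on the third line, in electronic energy in the gas phase, the change from B3LYP-D3(BJ)/def2-SVP to ωB97X-D/6-311+G(d,p)//B3LYP-D3(BJ)/def2-SVP raises the barrier, counted from the separated molecules, by 4.8 kcal/mol.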